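On the left of `CCC(C)(C)[C:4]#[CH:2].C1CO[BH:6]O1>>CCC(C)(C)/[CH:4]=[CH:2]/[B:6]1OCCO1`, C4 carries a quaternary carbon with two methyl groups and an ethyl group, and C2, the terminal carbon of the triple bond, carries one hydrogen. The borane is a five-membered ring of one boron, two oxygens and two carbons. B6 is bonded to both ring oxygens and bears H6, its one bond to hydrogen. On the right, B6 stands on C2 with its ring intact, and the former H6 stands on C4. As drawn, C2-B6 and C4-H6 form and B6-H6 breaks, and C2-C4, triple on the left, is double on the right. The boron goes to the carbon that bears hydrogen on the left, and H6 goes to the carbon that bears the quaternary group. C2 keeps its own hydrogen, and each of the two carbons then bears one hydrogen. The quaternary carbon stays on C4 and takes no part in any drawn bond change. The ring oxygens and ring carbons keep their bonds as drawn.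

The step drawn here, read from left to right, is a hydroboration of an alkyne by a free monomeric borane, boron and hydrogen adding to one side over four centres.

The drawing leaves open the place of the transition state along the path, its height, and how far the bonding has changed when it is reached. In what follows, unless something else is named, barriers are counted from the complex of the two partners and given in electronic energy, in the gas phase, at B3LYP-D3(BJ)/def2-SVP. Throughout, bond orders are Wiberg bond orders in the IAO basis. The path runs in one stage.

The atoms to look at on the climb are C2, C4, B6 and H6. The point at 25% of the stretch of the path in which the bonds change has an electronic energy at B3LYP-D3(BJ)/def2-SVP in the gas phase of 28.3 kcal/mol above the complex of the two partners, with 1.99 Å for C2-B6 (bond order 0.31), 2.10 Å for C4-H6 (0.01), 1.22 Å for B6-H6 (0.87).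

Where does the transition state lie? The transition state is reached at 41% of the stretch of the path in which the bonds change. How high does it stand? The computed climb is a barrier of 35.6 kcal/mol above the complex of the two partners, in electronic energy at B3LYP-D3(BJ)/def2-SVP in the gas phase, and beside it stands a barrier of 35.6 kcal/mol above the complex of the two partners, in electronic energy at ωB97M-V/def2-TZVP//B3LYP-D3(BJ)/def2-SVP in the gas phase. How far has the bonding changed at that point? At the transition state the three forming and breaking bonds stand, on average, at 34% of their change in bond order; under 40% counts as early and over 60% as late, so it is early; the per cent of the stretch measures something else, the place on the way.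

Beyond the saddle point, the bond to look at is C4-H6. The point at 49% of the stretch of the path in which the bonds change has an electronic energy at B3LYP-D3(BJ)/def2-SVP in the gas phase of 30.6 kcal/mol above the complex of the two partners, with 1.64 Å for C2-B6 (bond order 0.72), 1.43 Å for C4-H6 (0.40), 1.34 Å for B6-H6 (0.45). The path goes on beyond the point at 49% of that stretch: the energy there is still 76.0 kcal/mol above the minimum at the product end of the path. The calculation gives a reaction energy that comes to -45.4 kcal/mol between the minima at the two ends of the path, in electronic energy at B3LYP-D3(BJ)/def2-SVP in the gas phase.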